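Start with what hangs on the reacting atoms. In the azide `N#CC[N:9]=[N+:7]=[N-:3]` the inner nitrogen N9 carries a cyanomethyl group, N7 sits in the middle, and N3 is the free terminal nitrogen. In the alkene `[CH2:6]=[C:2](C)[N+](=O)[O-]` the carbon C2 carries both a methyl group and a nitro group, while C6 is a plain methylene end. The product `C[C@:2]1([N+](=O)[O-])[CH2:6][N:3]=[N:7][N:9]1CC#N` has a five-membered ring. To get there, N9-C2 forms and N3-C6 forms, and C2-C6 and N7-N9 each drop to a single bond.

From the structures alone, a forecaster reasoned that the nitro group should make the alkene a good partner for the azide. It thought that the cyanomethyl group would dull the azide somewhat. The forecaster also expected a cost for bending the azide and for making C2 a carbon with four non-hydrogen neighbours. For the reaction energy it reasoned that trading two pi bonds for two sigma bonds should release a good deal of energy, and it expected the new ring and the lost conjugation of the nitro group to take some of that back.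

Before any number, the convention: energies are given in electronic energy at ωB97M-V/def2-TZVP//B3LYP-D3(BJ)/def2-SVP in the gas phase, unless something else is named, and a barrier is counted from the separated molecules. With that settled, the saddle point stands at a barrier of 17.4 kcal/mol in electronic energy above the separated molecules at ωB97M-V/def2-TZVP//B3LYP-D3(BJ)/def2-SVP in the gas phase. The blind forecast of 18.0 kcal/mol for the barrier in electronic energy above the separated molecules at ωB97M-V/def2-TZVP//B3LYP-D3(BJ)/def2-SVP in the gas phase came out 0.6 kcal/mol too high, which counts as a hit. On the energy of the whole step, the blind forecast of -29.0 kcal/mol for the reaction energy in electronic energy between the separate, relaxed molecules of the two sides at ωB97M-V/def2-TZVP//B3LYP-D3(BJ)/def2-SVP in the gas phase came out 4.8 kcal/mol too high.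

That one saddle point can be quoted in several other ways. Take the kind of energy as the opening variation. Going from electronic energy to electronic energy with zero-point energy at B3LYP-D3(BJ)/def2-SVP in the gas phase raises the barrier, counted from the separated molecules, by 1.1 kcal/mol. For the enthalpy, going from electronic energy to enthalpy at B3LYP-D3(BJ)/def2-SVP in the gas phase moves the barrier, counted from the separated molecules, by 0.5 kcal/mol, which counts as about the same. The next kind is the one that goes into a rate. The free energy of activation is the free energy of the transition state minus that of the chosen starting point. Going from electronic energy to free energy (harmonic, 1 atm) at B3LYP-D3(BJ)/def2-SVP in the gas phase raises the barrier, counted from the separated molecules, by 14.2 kcal/mol. Quoted for the other standard state, the same climb reads as a barrier of 29.7 kcal/mol in free energy (harmonic, 1 M) above the separated molecules at ωB97M-V/def2-TZVP//B3LYP-D3(BJ)/def2-SVP in the gas phase. Treating the low modes differently leads to a barrier of 30.2 kcal/mol in free energy (low modes after Grimme, 1 M) above the separated molecules at ωB97M-V/def2-TZVP//B3LYP-D3(BJ)/def2-SVP in the gas phase.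

The other choice is where the count starts. The two partners can form a complex on their way to the ring, and from that point the calculation finds a barrier of 24.5 kcal/mol in electronic energy above the complex of the two partners at ωB97M-V/def2-TZVP//B3LYP-D3(BJ)/def2-SVP in the gas phase. From the same complex, the free-energy figure is a barrier of 27.1 kcal/mol in free energy (harmonic, 1 M) above the complex of the two partners at ωB97M-V/def2-TZVP//B3LYP-D3(BJ)/def2-SVP in the gas phase. As for the distance between the two zeros at the level of the geometry, counted from the complex of the two partners the barrier in electronic energy at B3LYP-D3(BJ)/def2-SVP in the gas phase is 9.8 kcal/mol higher than counted from the separated molecules. The depth of the complex is no sharp number here: in a double-zeta basis close partners borrow each other's basis functions, and that lowers both the complex and the transition state by a few kcal/mol against the separated molecules.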